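Question: which bonds have to be made and broken in `C/[CH:6]=[CH:1]/[CH2:9][SiH2:2]c1cccc([N+](=O)[O-])c1>>C[C@H:6]([CH:1]=[CH2:9])[SiH2:2]c1cccc([N+](=O)[O-])c1`, and what does each reacting atom bear on either side of the arrow?

The step drawn here, read from left to right, is a 1,3-silyl shift of an allylsilane.

Answer: the bond to be made is Si2-C6 and the bond to be broken is Si2-C9. Alongside them, C9-C1 rises to a double bond and C1-C6 drops to a single bond.

The reactant is a silane. Its silicon, Si2, bears two hydrogens, a meta-nitrophenyl group and the methylene carbon C9 of a four-carbon chain. C9 is joined to C1, which carries one hydrogen and is linked to C6 by a double bond drawn trans. C6 carries one hydrogen and the methyl group that ends the chain. The reacting atoms are therefore Si2 and the three carbons C9, C1 and C6, with silicon on one end of this three-carbon unit and the methyl group on the other.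

The aryl group is a six-membered ring with the nitro group on the carbon meta to the one bonded to silicon. None of its bonds stands among those that change, and neither does the bond from silicon to the ring. Each hydrogen stays on the atom that bears it in the reactant, so reactant and product are isomers.

New in the product are the Si2-C6 bond and the C9-C1 double bond. Si2 now bears C6 in place of C9 and keeps its two hydrogens and its aryl group. C6 is now a stereocentre bearing silicon, methyl, hydrogen and C1, and C9 is the methylene end of a vinyl group.

On geometries from B3LYP-D3(BJ)/def2-SVP throughout: electronic energies in the gas phase, with barriers from the reactant at its lowest located minimum.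

49.3 kcal/mol at B3LYP/def2-SVP, 49.8 kcal/mol at B3LYP-D3(BJ)/def2-SVP: this step's barrier moves by +0.5 kcal/mol between the two.

The class's own record, 138 steps computed alike: a median move of -1.6 kcal/mol, eight of ten from -2.6 kcal/mol to -0.4 kcal/mol: this step lies over the upper end of that span.

For a next step of this class computed alike: add the class's median to the barrier at B3LYP/def2-SVP and allow for 1.2 kcal/mol: in eight of ten or more of these steps the sum lay that near the barrier at B3LYP-D3(BJ)/def2-SVP.

This step's own sum, 47.7 kcal/mol, misses its barrier at B3LYP-D3(BJ)/def2-SVP by 2.1 kcal/mol: more than the allowance; without the median added the miss is 0.5 kcal/mol; this step is one of the 138 steps counted.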